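Note to self: read the groups off the drawing before anything else. In `CC(=O)/[CH:5]=[N+:3](/C)[O-:1]` C5 carries an acetyl group and one hydrogen, while N3 carries a methyl group and O1. In `C1CC([CH:9]=[CH2:8])C1` C9 carries the cyclobutyl group and C8 is a bare methylene end. The whole step as drawn: `CC(=O)/[CH:5]=[N+:3](/C)[O-:1].C1CC([CH:9]=[CH2:8])C1>>CC(=O)[C@@H:5]1[N:3](C)[O:1][CH2:8][C@@H:9]1C1CCC1`.

The step drawn here, read from left to right, is a 1,3-dipolar cycloaddition of a nitrone to an alkene.

Two bonds form, C5-C9 and O1-C8. C5-N3 drops to a single bond, and C9-C8 drops to a single bond. The product has a five-membered ring of C5, N3, O1, C8 and C9, with the acetyl group and the cyclobutyl group on the neighbouring ring atoms C5 and C9. The saddle point in these notes is the exo one, with the carbonyl group on C5 s-trans.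

How high should the climb be, going by the structures alone? The forecaster reasoned that the acetyl group would lower the frontier orbitals of the dipole and make it a better electron acceptor. It judged the alkene to be unactivated, so the orbital match should be modest. The forecaster thought the barrier would get no help from strong polarization. On the energy of the step, the forecaster expected a release of energy, since two new single bonds in a five-membered ring would replace the carbon-carbon pi bond and the pi system of the nitrone. It reasoned that lost acetyl conjugation would trim that gain only slightly.

Convention for everything below: unless something else is named, an energy here is an electronic energy at ωB97M-V/def2-TZVP on geometries from B3LYP-D3(BJ)/def2-SVP in the gas phase and a barrier is counted from the separated molecules. The calculation lands on a 14.5 kcal/mol barrier above the separated molecules, in electronic energy at ωB97M-V/def2-TZVP//B3LYP-D3(BJ)/def2-SVP in the gas phase. The blind forecast of 13.5 kcal/mol for the barrier in electronic energy above the separated molecules at ωB97M-V/def2-TZVP//B3LYP-D3(BJ)/def2-SVP in the gas phase proved 1.0 kcal/mol too low, which counts as a hit.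

Where does the count start? The two partners also form a complex at the reactant end of the path, and from that minimum the saddle point stands at a 19.9 kcal/mol barrier above the complex of the two partners, in electronic energy at ωB97M-V/def2-TZVP//B3LYP-D3(BJ)/def2-SVP in the gas phase. For the gap between the two zeros, counted from the complex of the two partners the barrier in electronic energy at B3LYP-D3(BJ)/def2-SVP in the gas phase is 7.5 kcal/mol higher than counted from the separated molecules. The depth of the complex is no sharp number here: in a double-zeta basis close partners borrow each other's basis functions, and that lowers both the complex and the transition state by a few kcal/mol against the separated molecules.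

And what do other levels do with the same geometries? Side by side, the barrier in electronic energy above the separated molecules in the gas phase, always with the saddle point and the minima on both sides as optimised at B3LYP-D3(BJ)/def2-SVP, comes to 9.5 kcal/mol at B3LYP-D3(BJ)/def2-SVP, 12.8 kcal/mol at M06-2X/6-311+G(d,p), 11.6 kcal/mol at ωB97X-D/def2-SVP, 16.8 kcal/mol at ωB97X-D/def2-TZVP and 14.5 kcal/mol at ωB97M-V/def2-TZVP. Each shift starts from the geometry's own level. For the first functional on the list, going from B3LYP-D3(BJ)/def2-SVP to M06-2X/6-311+G(d,p)//B3LYP-D3(BJ)/def2-SVP, in electronic energy in the gas phase, raises the barrier, counted from the separated molecules, by 3.3 kcal/mol. Then going from B3LYP-D3(BJ)/def2-SVP to ωB97X-D/def2-SVP//B3LYP-D3(BJ)/def2-SVP, in electronic energy in the gas phase, raises the barrier, counted from the separated molecules, by 2.1 kcal/mol, and going from B3LYP-D3(BJ)/def2-SVP to ωB97X-D/def2-TZVP//B3LYP-D3(BJ)/def2-SVP, in electronic energy in the gas phase, raises the barrier, counted from the separated molecules, by 7.3 kcal/mol.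

Now the far end of the step. The path shows a reaction energy that comes to -18.8 kcal/mol between the minima at the two ends of the path, in electronic energy at B3LYP-D3(BJ)/def2-SVP in the gas phase. The step has a reaction energy that comes to -25.9 kcal/mol between the minima at the two ends of the path, in electronic energy at ωB97M-V/def2-TZVP//B3LYP-D3(BJ)/def2-SVP in the gas phase. The two sides show a reaction energy that comes to -31.3 kcal/mol between the separate, relaxed molecules of the two sides, in electronic energy at ωB97M-V/def2-TZVP//B3LYP-D3(BJ)/def2-SVP in the gas phase. The blind forecast of -28.0 kcal/mol for the reaction energy in electronic energy between the separate, relaxed molecules of the two sides at ωB97M-V/def2-TZVP//B3LYP-D3(BJ)/def2-SVP in the gas phase proved 3.3 kcal/mol too high.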